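Colleagues, the board holds `[CH:8]#[N+:6][CH2-:4].CC(C)OC[C:2]#[CH:9]>>CC(C)OC[C:2]1=[CH:9][CH:8]=[N:6][CH2:4]1`, and we begin with the first thought of a forecaster who saw these structures and nothing of any calculation. The forecaster thought first that this dipole should be among the most reactive of its kind, with a very high-lying occupied orbital.

The step drawn here, read from left to right, is a 1,3-dipolar cycloaddition of a nitrile ylide to an alkyne.

Partner A is `[CH:8]#[N+:6][CH2-:4]`, which bears C4, N6 and C8, and partner B is `[CH:9]#[C:2]COC(C)C`, which bears C2 and C9.

Let us read the drawing slowly before we go on. In partner A, N6 stands between C8 and C4, with a triple bond to C8 as drawn, a positive formal charge on N6 and a negative one on the methylene carbon C4. In partner B, C9 is the terminal carbon of the triple bond and C2 is the internal one, and C2 bears the isopropoxymethyl group. Two new bonds form, C8-C9 and C4-C2. The product carries a five-membered ring. In that ring we draw one double bond between C2 and C9 and another between C8 and N6.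

Now back to the forecaster's reasoning. The forecaster reasoned that C4 should carry most of the negative charge and the dominant occupied-orbital coefficient, but was probably mistaken about the coefficient, which in a simple nitrile ylide is usually larger on the nitrile carbon, here C8. On that premise it reasoned that C8 should be the more electrophilic end, though C8 is probably the nucleophilic one. The forecaster thought the substituent on C2 would perturb the alkyne only weakly. The forecaster expected strong electron donation from the dipole to the alkyne. It reasoned that this donation would make the addition quite exothermic and the transition state early. Both forming bonds should then still be long at that point. The forecaster argued that C4, which it took for the nucleophilic end, would reach toward C2 further than the supposedly weaker end C8 would reach toward C9. It concluded that the polarization of the dipole should outweigh the cost of the substituent on C2. So C4-C2 should be the shorter distance at the transition state, and C8-C9 should be noticeably longer. The forecaster reasoned that the electronic barrier of such a dipole with a simple alkyne should be low, and that the entropic penalty would be largely paid in forming the complex.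

Now we leave the marker aside and open the calculation. Before any energy goes on the board, we fix the convention: energies are given in free energy (low modes after Grimme, 1 atm) at ωB97M-V/def2-TZVP//B3LYP-D3(BJ)/def2-SVP in the gas phase, unless something else is named, and a barrier is counted from the complex of the two partners.

The climb comes out as a barrier of 13.6 kcal/mol in free energy (low modes after Grimme, 1 atm) above the complex of the two partners at ωB97M-V/def2-TZVP//B3LYP-D3(BJ)/def2-SVP in the gas phase. The blind forecast of 12.0 kcal/mol for the barrier in free energy (low modes after Grimme, 1 atm) above the complex of the two partners at ωB97M-V/def2-TZVP//B3LYP-D3(BJ)/def2-SVP in the gas phase was 1.6 kcal/mol too low, which counts as a hit.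

Over the whole step, the calculation gives a -83.9 kcal/mol reaction energy in free energy (low modes after Grimme, 1 atm) between the minima at the two ends of the path at ωB97M-V/def2-TZVP//B3LYP-D3(BJ)/def2-SVP in the gas phase.

Next we write down the frontier orbitals, and we start with the HOMO of partner A at -5.8 eV at B3LYP-D3(BJ)/def2-SVP and the LUMO of partner A at -0.5 eV at B3LYP-D3(BJ)/def2-SVP. Beside them go the HOMO of partner B at -7.2 eV at B3LYP-D3(BJ)/def2-SVP and the LUMO of partner B at 0.6 eV at B3LYP-D3(BJ)/def2-SVP. Across the two partners, the gap from the HOMO of partner B to the LUMO of partner A at B3LYP-D3(BJ)/def2-SVP, 6.8 eV, is larger than the gap from the HOMO of partner A to the LUMO of partner B at B3LYP-D3(BJ)/def2-SVP, 6.4 eV.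

Then we come to the geometry of the saddle point. The optimised structure has a C8-C9 distance of 2.41 Å at the transition state. The forecast of 2.55 Å for C8-C9 was 0.14 Å too long, which counts as a hit.

The other new bond stands at a C4-C2 distance of 2.51 Å. The forecast of 2.20 Å for C4-C2 was 0.31 Å too short.

Placed side by side, C8-C9 at the transition state, 2.41 Å, is shorter than C4-C2, 2.51 Å. The forecaster's guess that C4-C2 would be the shorter distance does not hold. At the end of the path the two new bonds reach a C8-C9 distance of 1.47 Å at the product end of the path and a C4-C2 distance of 1.51 Å.

What remains is how far the electrons have moved, and here we need one more convention: charges are IAO charges and bond orders are Wiberg bond orders in the IAO basis, at B3LYP-D3(BJ)/def2-SVP. Across the two partners, partner A has given up 0.10 e of charge at the transition state, and partner B has taken up 0.10 e of charge at the transition state. For the new bonds the calculation has a bond order of 0.23 for C8-C9 at the transition state and a bond order of 0.20 for C4-C2. The two bonds inside the partners stand beside them with a bond order of 2.63 for C9-C2 and a bond order of 1.48 for N6-C4.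

Now we ask how far each new bond has come. C8-C9 has covered 20% of the way to its product bond order, and C4-C2 has covered 19% of the way to its product bond order. At the transition state, C8-C9 and C4-C2 are about equally far along. On average the two forming bonds stand at 20% of their change in bond order at the transition state. The blind forecast that the transition state would be early holds: the transition state is early.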